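Both paths start from the same two molecules, the furan `C[c:3]1o[c:1](C)[cH:9][cH:8]1` and the aldehyde `C1COC([CH:4]=[O:6])O1`, and they go by two names, endo and exo. The furan carries a methyl group on each of C1 and C3, the two ring carbons next to its oxygen. The aldehyde has its carbonyl carbon C4 doubly bonded to O6 and attached to a five-membered ring with two oxygens. The reaction as drawn is `C[c:3]1o[c:1](C)[cH:9][cH:8]1.C1COC([CH:4]=[O:6])O1>>C[C@@:3]12O[C@@:1](C)([CH:9]=[CH:8]1)[O:6][C@H:4]2C1OCCO1`.

Two bonds form on either path: C3-C4 joins the two carbons, and C1-O6 joins the furan to the aldehyde oxygen. C4-O6 drops to a single bond and C8-C9 rises to a double bond. A new six-membered ring results, running through C3, C8, C9, C1, O6 and C4, while the furan oxygen stays attached to C1 and C3 as a bridge. So the atoms connect in the same way on both paths. The drawings part at one atom, C4, which ends up holding a hydrogen, the five-membered ring, O6 and C3. The endo path leads to `C[C@@:1]12[CH:9]=[CH:8][C@@:3](C)(O1)[C@H:4](C1OCCO1)[O:6]2`, the exo path to `C[C@@:1]12[CH:9]=[CH:8][C@@:3](C)(O1)[C@@H:4](C1OCCO1)[O:6]2`, and these two products differ in the configuration at C4.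

A note on terms: charges are IAO charges and bond orders are Wiberg bond orders in the IAO basis, at B3LYP-D3(BJ)/def2-SVP.

A chemist planning this reaction gets the connections from the drawing and still has questions to ask. How long are the two new bonds at each transition state, and which of them has come further? How high is each barrier, counted from the same pair of molecules? And where do the two transition states differ?

Start with the endo path. Its optimised saddle point shows lengths of 1.82 Å for C3-C4 and 2.09 Å for C1-O6 at the endo transition state. Now the exo path, built from the same atoms. Its saddle point has lengths of 1.87 Å for C3-C4 and 2.06 Å for C1-O6 at the exo transition state.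

Those are the geometries, and next come the heights. What follows is electronic energy at ωB97M-V/def2-TZVP on geometries from B3LYP-D3(BJ)/def2-SVP in the gas phase, with each barrier counted from the separated molecules, wherever nothing else is named. Set side by side, from the exo path to the endo path the barrier in electronic energy above the separated molecules at ωB97M-V/def2-TZVP//B3LYP-D3(BJ)/def2-SVP in the gas phase goes down by 2.3 kcal/mol, from 17.1 kcal/mol to 14.8 kcal/mol. With both barriers in hand, the endo path is favoured over the exo path, of the paths computed.

And the two products? The reaction energy in electronic energy between the separate, relaxed molecules of the two sides at ωB97M-V/def2-TZVP//B3LYP-D3(BJ)/def2-SVP in the gas phase on the exo path, -5.4 kcal/mol, and that on the endo path, -6.2 kcal/mol, are about the same.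

Back to the transition states, one question at a time. How do they compare in the new carbon-carbon bond? C3-C4 at the exo transition state, 1.87 Å, is longer than that bond at the endo transition state, 1.82 Å. Within each transition state, which new bond has come further? At the endo transition state, C3-C4 is further along than C1-O6, and at the exo transition state, C3-C4 is further along than C1-O6. Where along the path do these saddle points stand? The transition state is central in both paths. What about the charges on the four atoms that take part in the new bonds? The two paths are about the same in the charge on C3, the charge on C1, the charge on C4 and the charge on O6, all at the transition state.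

One last pair of barriers comes from the calculation that supplied the geometries: the barrier in electronic energy above the separated molecules at B3LYP-D3(BJ)/def2-SVP in the gas phase on the endo path, 12.3 kcal/mol, is lower than that on the exo path, 14.7 kcal/mol.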